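Start with the six-membered ring as drawn, `CC(C)(C)O[C:5]1=[C:6](C)[CH2:8][S@@:3](=O)[O:2][CH2:4]1`. A tert-butoxy group sits on C5 and a methyl group on C6, and these two carbons share the ring double bond. C5 is joined to the methylene C4, which carries the ring oxygen O2. C6 is joined to the methylene C8, which carries the sulfur S3. S3 and O2 are bonded to each other, and S3 bears one further oxygen.

The whole change is `CC(C)(C)O[C:5]1=[C:6](C)[CH2:8][S@@:3](=O)[O:2][CH2:4]1>>CC(C)(C)O[C:5]([C:6](C)=[CH2:8])=[CH2:4].O=[S:3]=[O:2]`. The step drawn here, read from left to right, is a retro-hetero-Diels-Alder loss of sulfur dioxide from a sultine to a diene. Two bonds break, C8-S3 and C4-O2. On the carbon side, C8-C6 and C5-C4 rise to double bonds and C6-C5 drops to a single bond; on the sulfur side, S3-O2 rises to a double bond. For what comes below, the charges are IAO charges and the bond orders are of Wiberg's kind, in the IAO basis, at B3LYP-D3(BJ)/def2-SVP.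

What would a chemist make of the groups? The forecaster reasoned, mistakenly, that the oxygen of the tert-butoxy group would push electron density through C5 as positive character built at C4; C5 is the middle carbon of that allyl unit, and in the drawn ring this oxygen donates towards C6, not C4. The forecaster reasoned that this supposed push would loosen C4-O2 at an early stage. It reasoned that O2 would be a good leaving group because the sulfur could take up the charge. The forecaster judged that C8 would get only weak help from the methyl group on C6. It thought that C8-S3 would lose its bond order slowly relative to its full range because it starts long and soft. The forecaster concluded that C4-O2 would be further along than C8-S3 at the transition state. It pictured both bonds as considerably stretched there. The forecaster assumed that the supposed help from the tert-butoxy group would lower the barrier compared with an unsubstituted sultine.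

Now to the geometry. The path opens with a C8-S3 distance of 1.90 Å at the reactant end of the path and a C4-O2 distance of 1.44 Å. At the saddle point the optimised structure has 2.27 Å for C8-S3 and 2.00 Å for C4-O2 at the transition state. The forecast of 2.35 Å for C8-S3 came out 0.08 Å too long, which counts as a hit. On the carbon-oxygen side, the forecast of 2.10 Å for C4-O2 came out 0.10 Å too long, which counts as a hit.

How far has each bond come? The bond order of C8-S3 at the transition state, 0.44, is larger than that of C4-O2, 0.38. In terms of progress, C8-S3 has made 49% of its change in bond order at the transition state, and C4-O2 has made 59% of its change in bond order. On the balance between the two bonds, the blind forecast that C4-O2 would be further along than C8-S3 at the transition state has the numbers leaning in its favour: they put C4-O2 ahead, though not by enough on every measure for a firm call. The carbon framework at this point shows a C8-C6 bond order of 1.37 at the transition state, a C5-C4 bond order of 1.37 and a C6-C5 bond order of 1.35. The saddle point is central, and along the path the bonds change in one stage.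

How high is the climb? Here barriers are counted from the reactant at its lowest located minimum; unless something else is named they are given in electronic energy, in the gas phase, at ωB97M-V/def2-TZVP//B3LYP-D3(BJ)/def2-SVP. The transition state computed for this step is the exo one. The barrier in electronic energy above the reactant at its lowest located minimum in the gas phase, always with the saddle point and the minima on both sides as optimised at B3LYP-D3(BJ)/def2-SVP, comes to 22.6 kcal/mol at B3LYP-D3(BJ)/def2-SVP, 21.8 kcal/mol at B3LYP-D3(BJ)/6-31G(d), 28.6 kcal/mol at PBE0-D3(BJ)/def2-SVP, 24.7 kcal/mol at PBE0-D3(BJ)/def2-TZVP and 28.2 kcal/mol at ωB97M-V/def2-TZVP. The blind forecast of 24.0 kcal/mol for the barrier in electronic energy above the reactant at its lowest located minimum at ωB97M-V/def2-TZVP//B3LYP-D3(BJ)/def2-SVP in the gas phase came out 4.2 kcal/mol too low. A polar continuum gets one check: going from the gas phase to the SMD (solvation model based on density) continuum model of acetonitrile at B3LYP-D3(BJ)/def2-SVP, in electronic energy, moves the barrier, counted from the reactant at its lowest located minimum, by 0.3 kcal/mol, which counts as about the same.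

Where does the step end? The calculation closes it with a 10.5 kcal/mol reaction energy in electronic energy between the separate, relaxed molecules of the two sides at ωB97M-V/def2-TZVP//B3LYP-D3(BJ)/def2-SVP in the gas phase.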